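`[CH2:1]=[O+:7][O-:4].C1CC1[CH:6]=[CH2:5]`

We have two bonds to make on this board, C1-C5 and O4-C6: `[CH2:1]=[O+:7][O-:4].C1CC1[CH:6]=[CH2:5]>>C1CC1[C@H:6]1[O:4][O:7][CH2:1][CH2:5]1`. C1-C5 joins carbon to carbon, and O4-C6 joins oxygen to carbon. Nothing on the drawing has to break outright, but C1-O7 drops to a single bond, and C5-C6 drops to a single bond as well. The step drawn here, read from left to right, is a 1,3-dipolar cycloaddition of a carbonyl oxide to an alkene.

Let us take the structures slowly. In the carbonyl oxide `[CH2:1]=[O+:7][O-:4]`, C1 is a methylene carbon with a double bond to O7. O7 carries the formal positive charge, and O4, bonded to O7, carries the formal negative charge. In the alkene `C1CC1[CH:6]=[CH2:5]`, C5 is the terminal methylene carbon and C6 is the carbon that bears the cyclopropyl group, a ring of three carbons that stays intact as drawn.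

Now the other side of the arrow. The product `C1CC1[C@H:6]1[O:4][O:7][CH2:1][CH2:5]1` holds a five-membered ring with two oxygens next to each other and two methylene groups next to each other. Walking round it, we meet C6, O4, O7, C1 and C5. C1, O7 and O4 come from the carbonyl oxide; C5 and C6 come from the alkene. The neighbours of C6 are O4, C5, a hydrogen and the cyclopropyl group. Neither formal charge stands in the drawing of the product.

The path we follow runs through the endo transition state, and we need our terms for it. Bond orders are Wiberg bond orders in the IAO basis. For what comes next, unless something else is named, an energy here is an electronic energy at B3LYP-D3(BJ)/def2-SVP in the gas phase, and a barrier is counted from the complex of the two partners.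

Now we read the distances from C1 to C5 and from O4 to C6. 1% into the stretch of the path in which the bonds change, the electronic energy at B3LYP-D3(BJ)/def2-SVP in the gas phase stands at 0.6 kcal/mol above the complex of the two partners; C1-C5 is 2.74 Å long (bond order 0.09), O4-C6 is 2.81 Å long (0.06).

Where does the transition state lie? The transition state comes at 28% of the stretch of the path in which the bonds change.

How high is it? For the climb the calculation finds a barrier in electronic energy above the complex of the two partners at B3LYP-D3(BJ)/def2-SVP in the gas phase that comes to 1.9 kcal/mol. Right beside it stands a barrier in electronic energy above the complex of the two partners at ωB97M-V/def2-TZVP//B3LYP-D3(BJ)/def2-SVP in the gas phase that comes to 3.8 kcal/mol.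

How far have the two forming bonds come there? The two forming bonds have made 20% of their change in bond order at the transition state, on average: by that measure (under 40% early, over 60% late) it is early; where it lies on the way, in per cent of the stretch, is another measure. Along the path the bonds change in one stage.

Then we turn back to C1 and C5, and to O4 and C6, the atoms of the two new bonds. 97% into the stretch of the path in which the bonds change, the electronic energy at B3LYP-D3(BJ)/def2-SVP in the gas phase stands at 47.5 kcal/mol below the complex of the two partners; C1-C5 is 1.56 Å long (bond order 0.98), O4-C6 is 1.64 Å long (0.84). At 97% of that stretch the path is not yet at its end: the energy there lies 13.0 kcal/mol above the minimum at the product end of the path. The calculation gives a -60.5 kcal/mol reaction energy in electronic energy between the minima at the two ends of the path at B3LYP-D3(BJ)/def2-SVP in the gas phase.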